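`Br[c:3]1[cH:8][cH:7]o[cH:5]1.C1CC1[CH:2]=[O:1]`

Six atoms make up the ring in which the bonds change: C7, C8, C3 and C5 from one molecule, C2 and O1 from the other, and the transition state that closes this ring is exo. The ring-bearing partner, `Br[c:3]1[cH:8][cH:7]o[cH:5]1`, is a furan with a bromine atom on C3. Its five-membered ring runs from the unlabelled ring oxygen to C5, on to C3, then C8, then C7 and back to the oxygen, so C5 and C7 are the two carbons that flank the oxygen. C5, C7 and C8 each carry a hydrogen. The bromine-bearing C3 is a direct neighbour of C5, and C8 stands between it and C7. The other partner, `C1CC1[CH:2]=[O:1]`, is an aldehyde: its carbonyl carbon C2 carries a hydrogen and a cyclopropyl group, and O1 is the carbonyl oxygen.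

Two bonds form in this step. C7-C2 forms between a flanking carbon of the furan and the aldehyde carbon, and C5-O1 forms between the other flanking carbon and the aldehyde oxygen. In the same step C2-O1 drops to a single bond, C7-C8 and C3-C5 each drop to a single bond, and C8-C3 rises to a double bond.

The product, `Br[C:3]1=[CH:8][C@H:7]2O[C@@H:5]1[O:1][C@@H:2]2C1CC1`, is bicyclic. C5 and C7 are its bridgeheads, joined by three bridges: the ring oxygen alone, the pair C3 and C8, and the pair O1 and C2. The bromine atom ends on C3, a carbon of the one double bond in the product and a neighbour of C5. The cyclopropyl group ends on C2, which is bonded to C7 and O1. C5 now carries two oxygen atoms, the ring oxygen and O1.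

As drawn, this reaction is a hetero-Diels-Alder reaction of a diene with a heterodienophile; a card of that class is counted over 32 such reactions that we have computed ourselves, each with a path that joins its two ends; all of them are computed here along the path that takes the exo approach, and pair a furan with an aliphatic aldehyde. The level is ωB97M-V/def2-TZVP//B3LYP-D3(BJ)/def2-SVP in the gas phase, the energies are electronic, and a barrier counts from the separated molecules. The card's median barrier is 26.4 kcal/mol, and eight of ten of its barriers lie between 15.7 kcal/mol and 29.3 kcal/mol. Tried on its own members, each left out in turn, the median of the others misses the calculated barrier by 4.7 kcal/mol on the mean; 38% of these estimates lie within two kcal/mol. The card's estimate for this reaction, made without it, comes to 26.3 kcal/mol. Its calculated barrier is 28.2 kcal/mol. Against the card's middle eight tenths this barrier lies inside the span. The estimate came out 1.9 kcal/mol too low, a miss smaller than the card's mean error of 4.7 kcal/mol. At the saddle point, C7-C2: between 1.82 Å and 1.96 Å in eight of ten of the card's reactions, 1.86 Å by the card's estimate, 1.90 Å in the calculation; C5-O1: between 1.90 Å and 2.10 Å in eight of ten of the card's reactions, 2.01 Å by the card's estimate, 1.97 Å in the calculation. As judged by how far its bonds have changed, the saddle point is central.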